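Question: which bonds change when this sulfine meets this alkyne, and how high is the barrier of the step?

As drawn, the step is `C/[C:9](c1cccc([N+](=O)[O-])c1)=[S+:6]\[O-:2].CC(=O)[C:1]#[CH:4]>>CC(=O)[C:1]1=[CH:4][O:2][S:6][C@@:9]1(C)c1cccc([N+](=O)[O-])c1`, with a methyl group and a nitrophenyl ring on C9 and an acetyl group on C1.

The step drawn here, read from left to right, is a 1,3-dipolar cycloaddition of a sulfine (a thiocarbonyl oxide) to an alkyne.

The sulfine `C/[C:9](=[S+:6]\[O-:2])c1cccc([N+](=O)[O-])c1` contains a chain of three atoms: C9, S6 and O2. C9 is doubly bonded to S6, and S6 is singly bonded to O2. Outside the nitro group, the formal charges stand on this chain: plus on S6, minus on O2. C9 bears no hydrogen. Its aryl ring carries the nitro group meta to the ring carbon joined to C9.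

The alkyne `[CH:4]#[C:1]C(C)=O` has C1 and C4 joined by a triple bond. C4 is the terminal carbon and bears one hydrogen. C1 bears the acetyl group, whose carbonyl carbon is joined directly to C1.

The two ends of the chain, C9 and O2, meet the two alkyne carbons: C9 meets C1, the carbon with the acetyl group, and O2 meets C4, the carbon with the hydrogen. C9-C1 forms and O2-C4 forms. C9-S6 drops to a single bond. C1-C4 is a triple bond on the left of the arrow and a double bond on the right.

The product `CC(=O)[C:1]1=[CH:4][O:2][S:6][C@@:9]1(C)c1cccc([N+](=O)[O-])c1` holds a new ring of five atoms, C1, C4, O2, S6 and C9, in which S6 and O2 are neighbours and carry no formal charge. C9 is now a stereocentre bearing the methyl group, the aryl ring, S6 and C1.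

In this class two molecules meet at the saddle point; level, geometries and harmonic frequencies: B3LYP-D3(BJ)/def2-SVP, gas phase; both barriers count from the separated molecules.

Added here is the change in zero-point energy, the energy that a molecule's vibrations keep even at absolute zero.

The barrier goes from 3.4 kcal/mol in electronic energy to 4.7 kcal/mol with zero-point energy: by +1.3 kcal/mol.

615 reactions of the class are counted: their median correction is +1.0 kcal/mol, and four of five run from +0.7 kcal/mol to +1.3 kcal/mol.

Adding 1.0 kcal/mol to the electronic barrier of each of these reactions gave the one with zero-point energy to within 0.3 kcal/mol in at least four cases in five: the margin to keep.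

3.4 kcal/mol plus 1.0 kcal/mol makes 4.4 kcal/mol; computed: 4.7 kcal/mol; the gap, 0.3 kcal/mol, lies inside the margin. Oxidised sulfur needs a larger basis than def2-SVP. With the geometries unchanged, a better level, ωB97M-V/def2-TZVP, gives this step an electronic barrier of 15.6 kcal/mol.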